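Student: If I see only the two drawn structures of this step, how high a barrier goes with it, and what does the transition state look like?

Let me begin with what a forecaster thought on first seeing the structures, before any number was at hand. The forecaster pictured the step as a shift of one carbon from a carbon atom to the neighbouring nitrogen atom. The reactant is `[H]/N=[C:4](/C)[C:7](=C)[N:6]=[CH2:1]` and the product is `[H]/N=[C:4](/C)[N+:6](=[CH2:1])[C-:7]=C`. In the reactant C4 carries a methyl group and an imine nitrogen, and it is bonded to C7. C7 in turn bears a terminal methylene group and is bonded to N6, and N6 is double bonded to the methylene carbon C1. On the way to the product the bond C4-N6 forms and the bond C7-C4 breaks. As drawn, the product has a formal positive charge on N6 and a formal negative charge on C7.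

The forecaster reasoned that C4 would have to swing across while bridging C7 and N6. It thought that the two formal charges of the product would find hardly any support in the rest of the molecule. The forecaster concluded that the product should lie high above the reactant in energy. From that it inferred that the transition state should be late, with the new bond already short and the old bond stretched a good way. The forecaster argued that the migrating carbon has no lone pair to help and that the lone pair of the nitrogen would be poorly placed for the shift. With no charged driving force in sight, the forecaster expected a barrier above that of an ordinary pericyclic step.

Now to the calculation, beginning with geometry. At the saddle point the reacting atoms C4, C7 and N6 form a ring of three atoms, and the vibrational analysis has a single imaginary frequency of 573i cm-1. Take the forming bond. The optimised saddle point has a C4-N6 distance of 1.69 Å at the transition state, against a C4-N6 distance of 1.48 Å at the product end of the path. On this length, the blind forecast of 1.75 Å for C4-N6 at the transition state was 0.06 Å too long, which counts as a hit. Then the breaking bond. It starts from a C7-C4 distance of 1.51 Å at the reactant end of the path, and the saddle point shows a C7-C4 distance of 1.94 Å at the transition state. The forecast of 2.05 Å for C7-C4 was 0.11 Å too long, which counts as a hit.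

How far have the two bonds come electronically? A convention is needed for that question: the bond orders are of Wiberg's kind, in the IAO basis and the charges are IAO charges, at B3LYP-D3(BJ)/def2-SVP. The analysis finds a bond order of 0.57 for C4-N6 at the transition state and a bond order of 0.39 for C7-C4. Put as progress, C4-N6 has covered 63% of the way to its product bond order, and C7-C4 has covered 61% of the way to its product bond order. The third bond on the list is C1-N6, for which the same analysis has a bond order of 1.61 for C1-N6. For the pair of migrating bonds, on average the two forming and breaking bonds stand at 62% of their change in bond order. As to where the saddle point stands along the path, the blind forecast that the transition state would be late holds: the transition state is late.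

The charges can be followed atom by atom. The path begins with N6 with a charge of -0.23 e at the reactant end of the path and reaches N6 with a charge of -0.06 e at the transition state. For the carbon that is left, there is C7 with a charge of 0.08 e at the reactant end of the path and then C7 with a charge of -0.04 e at the transition state. The migrating carbon goes from C4 with a charge of 0.18 e at the reactant end of the path to C4 with a charge of 0.27 e at the transition state.

Only now do the energies come in, and they need a convention as well: unless something else is named, an energy here is an electronic energy at ωB97M-V/def2-TZVP on geometries from B3LYP-D3(BJ)/def2-SVP in the gas phase, and a barrier is counted from the minimum at the reactant end of the path. The calculation also says that the path has a single stage. Between its two ends lies a 55.6 kcal/mol reaction energy in electronic energy between the minima at the two ends of the path at ωB97M-V/def2-TZVP//B3LYP-D3(BJ)/def2-SVP in the gas phase. For the climb itself, two other functionals can be asked before the reference one. One of them has a barrier in electronic energy above the minimum at the reactant end of the path at B3LYP-D3(BJ)/def2-SVP in the gas phase that comes to 74.8 kcal/mol. Another yields a barrier in electronic energy above the minimum at the reactant end of the path at M06-2X/def2-TZVP//B3LYP-D3(BJ)/def2-SVP in the gas phase that comes to 77.9 kcal/mol. The reference level arrives at a barrier in electronic energy above the minimum at the reactant end of the path at ωB97M-V/def2-TZVP//B3LYP-D3(BJ)/def2-SVP in the gas phase that comes to 80.4 kcal/mol. On the height of the barrier, the blind forecast of 58.0 kcal/mol for the barrier in electronic energy above the minimum at the reactant end of the path at ωB97M-V/def2-TZVP//B3LYP-D3(BJ)/def2-SVP in the gas phase was 22.4 kcal/mol too low.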